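`COC(=O)c1ccc([C:6]2=[CH:5][O:7][C:8]2(C)C)cc1>>COC(=O)c1ccc([C:6]([CH:5]=[O:7])=[C:8](C)C)cc1`

`C[C:8]1(C)[O:7][CH:5]=[C:6]1C(=O)C(F)(F)F>>C[C:8](C)=[C:6](C(=O)C(F)(F)F)[CH:5]=[O:7]`

Taken from left to right as drawn, the one reaction is a four-electron ring opening of a 2H-oxete and so is the other.

The single change between the two structures is the group on C6: a 4-(methoxycarbonyl)phenyl group in the 4-(methoxycarbonyl)phenyl member, a trifluoroacetyl group in the trifluoroacetyl member. On the left-hand side of each reaction stands a four-membered ring of three carbons and one oxygen. Its atoms run C5, C6, C8, O7 and close back on C5, with the ring double bond between C5 and C6 and two methyl groups on C8. The right-hand side has lost that ring: it is an open chain with a formyl group on C6. The bonds change alike in both members. O7-C8 breaks. O7-C5 rises to a double bond, so C5 and O7 make up a carbonyl group. C6-C8 rises to a double bond. C5-C6 drops to a single bond. No pair of atoms unbonded on the left-hand side is bonded on the right-hand side.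

The changed group stands directly on C6 on both sides, an atom whose bonds change. On the left-hand side it is a substituent of the ring; on the right-hand side it is a substituent of the new carbon-carbon double bond, with the carbonyl carbon C5 as a neighbour. In the 4-(methoxycarbonyl)phenyl member a phenyl ring carbon is bonded to C6, and the ester group stands further off, para to that carbon. In the trifluoroacetyl member the group's carbonyl carbon is bonded to C6, and the three fluorines stand on the next carbon along.

Reaction energies are ranked with their signs, the more negative being the lower, and not ranked at 1.0 kcal/mol or less apart; reactants and products keep the structures optimised at B3LYP-D3(BJ)/def2-SVP, at whichever level their energy is computed; for both members the reaction energy is taken between the reactant and the product, each at its lowest located minimum, right-hand side less left-hand side; the four reaction energies are electronic energies, computed for the gas phase.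

The 4-(methoxycarbonyl)phenyl member's reaction energy at B3LYP/def2-SVP amounts to -17.1 kcal/mol, the trifluoroacetyl member's to -12.3 kcal/mol, so that the 4-(methoxycarbonyl)phenyl member lies 4.8 kcal/mol lower.

For the reaction energy at B3LYP-D3(BJ)/def2-SVP the calculation returns -18.2 kcal/mol for the 4-(methoxycarbonyl)phenyl member and -13.3 kcal/mol for the trifluoroacetyl member: the 4-(methoxycarbonyl)phenyl member is lower in reaction energy by 4.9 kcal/mol.

Subtracting the 4-(methoxycarbonyl)phenyl member's reaction energy from the trifluoroacetyl member's gives the energy of a formal exchange: the trifluoroacetyl member's reaction forwards, the 4-(methoxycarbonyl)phenyl member's backwards.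

The step from B3LYP/def2-SVP to B3LYP-D3(BJ)/def2-SVP changes the reaction energy of the 4-(methoxycarbonyl)phenyl member by -1.1 kcal/mol and that of the trifluoroacetyl member by -1.0 kcal/mol; the difference was +4.8 kcal/mol and becomes +4.9 kcal/mol: a change of 0.1 kcal/mol.

From 264 reactions of this class 368 pairs were formed and counted: 0.3 kcal/mol is the median size of a difference's change, 0.6 kcal/mol that of a reaction energy's shift; in eight pairs out of ten the change is 0.6 kcal/mol or less; 310 pairs can be ranked at B3LYP/def2-SVP, and at B3LYP-D3(BJ)/def2-SVP the ranking is unchanged in 297, reversed in none and lost, as too close, in 13; this pair was itself counted.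

In the case of one more pair from this class, take the difference as it stands at B3LYP/def2-SVP and use that value at B3LYP-D3(BJ)/def2-SVP: eight pairs out of ten stay within 0.6 kcal/mol; in 297 of the 310 ranked pairs the lower member stays the same; single reaction energies are shifted at least twice as much, 0.6 kcal/mol against 0.3 kcal/mol in the median; the accuracy of either level is not what these counts test.

In this pair the difference changes by 0.1 kcal/mol, within the rule's 0.6 kcal/mol; at B3LYP/def2-SVP as at B3LYP-D3(BJ)/def2-SVP, the lower reaction energy belongs to the 4-(methoxycarbonyl)phenyl member.

How often such an estimate holds was counted on some computed cases of the class; for further cases it may hold less often.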